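The four reacting carbons can be placed from the drawing alone: `O=c1o[cH:3][cH:5][cH:8][cH:7]1.O=[N+]([O-])[CH:6]=[CH2:1]>>O=C1O[C@@H:3]2[CH:5]=[CH:8][C@H:7]1[CH2:1][C@@H:6]2[N+](=O)[O-]`. C3 is bonded to the ring oxygen of the pyrone, and C7 is bonded to the ring carbonyl carbon. C5 and C8 lie between these two atoms and carry only hydrogen. On the other partner, C6 carries the nitro group, while C1 is the methylene end of the alkene. As drawn, from left to right, this step is a Diels-Alder reaction of a 2-pyrone with an alkene.

Two bonds form, C7-C1 and C3-C6. C1-C6 drops to a single bond, C5-C3 and C7-C8 each drop to a single bond, and C8-C5 rises to a double bond. The ring oxygen and the carbonyl group stay in the product, as a bridge between C3 and C7. One saddle point lies on the path between these structures. How high is it? And what becomes of that height when the kind of energy, the level of theory or the medium is changed?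

A reference has to be named before any height can be stated. What follows is electronic energy at ωB97M-V/def2-TZVP on geometries from B3LYP-D3(BJ)/def2-SVP in the gas phase, with each barrier counted from the separated molecules, wherever nothing else is named. On this footing the calculation gives a barrier of 19.3 kcal/mol above the separated molecules, in electronic energy at ωB97M-V/def2-TZVP//B3LYP-D3(BJ)/def2-SVP in the gas phase.

The kinds of energy come next. Zero-point energy is the vibrational energy that a molecule retains in its lowest vibrational state. Including it, the step has a barrier of 20.8 kcal/mol above the separated molecules, in electronic energy with zero-point energy at ωB97M-V/def2-TZVP//B3LYP-D3(BJ)/def2-SVP in the gas phase. Enthalpy brings a barrier of 20.0 kcal/mol above the separated molecules, in enthalpy at ωB97M-V/def2-TZVP//B3LYP-D3(BJ)/def2-SVP in the gas phase. Free energy brings a barrier of 34.3 kcal/mol above the separated molecules, in free energy (harmonic, 1 atm) at ωB97M-V/def2-TZVP//B3LYP-D3(BJ)/def2-SVP in the gas phase. A different treatment of the low modes leads to a barrier of 34.6 kcal/mol above the separated molecules, in free energy (low modes after Grimme, 1 atm) at ωB97M-V/def2-TZVP//B3LYP-D3(BJ)/def2-SVP in the gas phase. A change of standard state leads to a barrier of 32.4 kcal/mol above the separated molecules, in free energy (harmonic, 1 M) at ωB97M-V/def2-TZVP//B3LYP-D3(BJ)/def2-SVP in the gas phase. Making the same change with the other treatment of the low modes leads to a barrier of 32.7 kcal/mol above the separated molecules, in free energy (low modes after Grimme, 1 M) at ωB97M-V/def2-TZVP//B3LYP-D3(BJ)/def2-SVP in the gas phase.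

The question now turns to the level of theory, with the atoms left where they are. Keeping the structures of the saddle point and of the minima on both sides as B3LYP-D3(BJ)/def2-SVP gave them, the barrier in electronic energy above the separated molecules in the gas phase is 14.1 kcal/mol at B3LYP-D3(BJ)/def2-SVP, 23.4 kcal/mol at B3LYP/6-31G(d), 14.6 kcal/mol at M06-2X/6-31G(d), 14.7 kcal/mol at PBE0-D3(BJ)/def2-TZVP and 19.3 kcal/mol at ωB97M-V/def2-TZVP. Each alternative can also be read against the level that produced the geometries. To begin with, set against B3LYP-D3(BJ)/def2-SVP, B3LYP/6-31G(d)//B3LYP-D3(BJ)/def2-SVP raises the barrier, counted from the separated molecules, by 9.3 kcal/mol; both barriers are in electronic energy in the gas phase. Next in the series, set against B3LYP-D3(BJ)/def2-SVP, M06-2X/6-31G(d)//B3LYP-D3(BJ)/def2-SVP moves the barrier, counted from the separated molecules, by 0.5 kcal/mol: the two values count as about the same; both barriers are in electronic energy in the gas phase. Then, set against B3LYP-D3(BJ)/def2-SVP, PBE0-D3(BJ)/def2-TZVP//B3LYP-D3(BJ)/def2-SVP moves the barrier, counted from the separated molecules, by 0.6 kcal/mol: the two values count as about the same; both barriers are in electronic energy in the gas phase.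

The medium is the last thing varied here, through two continuum models for each of two solvents. To start, going from the gas phase to a conductor-like polarizable continuum model of acetonitrile at B3LYP-D3(BJ)/def2-SVP, in electronic energy, moves the barrier, counted from the separated molecules, by 0.9 kcal/mol: the two values count as about the same. With the second model of that solvent, going from the gas phase to the SMD (solvation model based on density) continuum model of acetonitrile at B3LYP-D3(BJ)/def2-SVP, in electronic energy, lowers the barrier, counted from the separated molecules, by 1.8 kcal/mol. For the other solvent, going from the gas phase to a conductor-like polarizable continuum model of toluene at B3LYP-D3(BJ)/def2-SVP, in electronic energy, moves the barrier, counted from the separated molecules, by 0.3 kcal/mol: the two values count as about the same. In its second model, going from the gas phase to the SMD (solvation model based on density) continuum model of toluene at B3LYP-D3(BJ)/def2-SVP, in electronic energy, moves the barrier, counted from the separated molecules, by 0.3 kcal/mol: the two values count as about the same.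

The step closes on a -18.0 kcal/mol reaction energy between the minima at the two ends of the path, in electronic energy at B3LYP-D3(BJ)/def2-SVP in the gas phase. It also shows a -24.8 kcal/mol reaction energy between the minima at the two ends of the path, in electronic energy at ωB97M-V/def2-TZVP//B3LYP-D3(BJ)/def2-SVP in the gas phase.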